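What bonds have to change in `C[CH:5]=[C:3]=O.Fc1cc(F)cc([CH:9]=[O:4])c1>>C[C@H:5]1[C:3](=O)[O:4][C@H:9]1c1cc(F)cc(F)c1`, and what barrier does the calculation give for that change?

Two bonds have to be made, C5-C9 and C3-O4. Two double bonds of the starting molecules are also affected: C5-C3 drops to a single bond, and C9-O4 drops to a single bond. The step drawn here, read from left to right, is a [2+2] cycloaddition of a ketene with a carbonyl compound to a beta-lactone.

Let us take the two molecules one at a time. The ketene is `C[CH:5]=[C:3]=O`, methylketene. C5 bears a methyl group and one hydrogen and is double-bonded to C3. C3 carries two double bonds, one to C5 and one to its own oxygen atom, and it bears no hydrogen. That oxygen has no label: its double bond to C3 stands on both sides of the arrow.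

The carbonyl partner is `[O:4]=[CH:9]c1cc(F)cc(F)c1`, an aromatic aldehyde. C9 is the aldehyde carbon. It bears one hydrogen and a benzene ring, and it is double-bonded to O4, which carries nothing else. The benzene ring has a fluorine atom on each of the two positions meta to C9, and neither the ring nor its fluorines appear among the bonds that change. All the species are drawn neutral, with no formal charges.

What is new in the product, `C[C@H:5]1[C:3](=O)[O:4][C@H:9]1c1cc(F)cc(F)c1`, is a four-membered ring made of C3, O4, C9 and C5. C3 is now a ring carbonyl carbon, C9 bears the difluorophenyl ring and one hydrogen, and C5 bears the methyl group and one hydrogen. C5 and C9 are drawn as stereocentres, each with its configuration specified.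

Both barriers are electronic energies in the gas phase, counted from the separated molecules, on geometries from B3LYP-D3(BJ)/def2-SVP. The barrier of this step: 24.7 kcal/mol at B3LYP/def2-SVP; 18.8 kcal/mol at B3LYP-D3(BJ)/def2-SVP; the move, -5.9 kcal/mol. Over 357 steps of the class, computed alike, that change has a median of -5.8 kcal/mol; its middle eight tenths run from -7.6 kcal/mol to -4.4 kcal/mol: this step lies inside that span. A next step of this class computed alike: its barrier at B3LYP/def2-SVP plus the class's median, give or take 1.8 kcal/mol, is what to expect at B3LYP-D3(BJ)/def2-SVP: it held in eight of ten or more of these steps. This step's own sum, 18.9 kcal/mol, misses its barrier at B3LYP-D3(BJ)/def2-SVP by 0.1 kcal/mol: within the allowance.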